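Student: What does the boron compound do to the aldehyde here, and what can I say about the barrier of this step?

Tutor: Start with the groups on the reacting atoms, as the drawing has them: `C1CO[B:5]([CH2:4][CH:1]=[CH2:8])O1.C=C[CH:6]=[O:9]>>C=C[C@@H:6]([CH2:8][CH:1]=[CH2:4])[O:9][B:5]1OCCO1`. As drawn, from left to right, this step is an allylboration of an aldehyde.

In the boron compound, B5 stands in a ring of five atoms, held there by two oxygens that are joined through a two-carbon bridge. B5 has three bonds: two to those ring oxygens and a third to the methylene carbon C4. C4 carries C1, which bears one hydrogen and is doubly bonded to C8, a methylene end. In the aldehyde, the carbon C6 bears one hydrogen and a vinyl group, and it is doubly bonded to O9.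

Now read off what must change. Two bonds form: C8-C6 joins the methylene end of the chain to the aldehyde carbon, and B5-O9 joins boron to the aldehyde oxygen. One bond breaks, C4-B5. C8-C1 drops to a single bond, C1-C4 rises to a double bond, and O9-C6 drops to a single bond. The vinyl group on C6 and the ring at B5 keep all their bonds. In the transition state the reacting atoms form a ring of six atoms, in a boat shape.

In the product, C6 is a stereocentre as drawn, bearing hydrogen, the vinyl group, O9 and C8. B5 bears O9 in place of C4, and C4 is now the methylene end of the chain.

Geometries from B3LYP-D3(BJ)/def2-SVP; on them electronic energies in the gas phase, barriers from the separated molecules. This step's barrier is 7.4 kcal/mol at B3LYP-D3(BJ)/def2-SVP and 13.6 kcal/mol at B3LYP-D3(BJ)/def2-TZVP: it moves by +6.2 kcal/mol. Eight of ten of the 70 steps of its class computed alike show a move between +5.6 kcal/mol and +8.1 kcal/mol, with a median of +6.8 kcal/mol: this step lies inside that span. In eight of ten or more of these steps the class's median, added to the barrier at B3LYP-D3(BJ)/def2-SVP, gave the barrier at B3LYP-D3(BJ)/def2-TZVP to within 1.3 kcal/mol: on a next step of the class computed alike allow for that much. On this step itself 7.4 kcal/mol with the median added gives 14.2 kcal/mol, 0.6 kcal/mol from the 13.6 kcal/mol at B3LYP-D3(BJ)/def2-TZVP: within that allowance; without the median added the miss is 6.2 kcal/mol; this step is one of the 70 steps counted.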